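`C[C:9](=O)[C@@H:1](O)[N:2]=[C:5]=O`

Ring of atoms where the bonds change, at the saddle point: four of them, C1, C9, N2 and C5, in this step: `C[C:9](=O)[C@@H:1](O)[N:2]=[C:5]=O>>C[C:9](=O)[N:2]1[C:5](=O)[C@@H:1]1O`. A carbon-carbon bond forms, a carbon-nitrogen bond forms, a carbon-carbon bond breaks and a carbon-nitrogen double bond becomes a single bond: this pattern the step shares with the other members of its class, steps that start from one molecule, all from a public data set, all recomputed at one level. Of a structure only the changing bonds, and which of them have an atom in common, decide on membership; 10 non-hydrogen atoms is the largest member's size.

Reactant: one open-chain molecule. C1 is a stereocentre carrying a hydrogen, a hydroxyl group, the nitrogen N2 and the carbonyl carbon C9 of an acetyl group. C9 is bonded to a methyl group and a carbonyl oxygen as well as to C1. N2 and C5 make up an isocyanate group, with N2 double-bonded to C5 and C5 double-bonded to its oxygen.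

Now the four changes. C1-C9 breaks, which takes the acetyl group off C1. C9-N2 forms, and that puts the acetyl group on the nitrogen. C1-C5 forms, a new bond between C1 and the isocyanate carbon. N2-C5 drops to a single bond. The product is a three-membered ring of C1, N2 and C5: N2 is now a ring nitrogen bearing the acetyl group, C5 a ring carbonyl carbon, and C1 a ring carbon bearing the hydroxyl group.

Both barriers count from the minimum at the reactant end of the path, at B3LYP-D3(BJ)/def2-SVP in the gas phase, with geometries and harmonic frequencies of that level; in this class one molecule passes through the saddle point. To the electronic barrier is added the change in zero-point energy, the energy that a molecule's vibrations keep even at absolute zero. For this step the calculation gives 86.8 kcal/mol in electronic energy and 84.3 kcal/mol with zero-point energy: its correction is -2.5 kcal/mol. Among 99 steps of this class the correction runs from -3.3 kcal/mol to -1.5 kcal/mol in four cases of five, with -2.4 kcal/mol as its median; the step told here lies inside that range. With 2.4 kcal/mol taken off, the electronic barrier met the barrier with zero-point energy within 0.9 kcal/mol in at least four of five counted steps; the same serves for a further step of the class. Applied here the rule yields 84.4 kcal/mol, the calculation 84.3 kcal/mol; that leaves 0.1 kcal/mol, which is inside the margin.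

How often such an estimate holds was counted on some computed cases of the class; for further cases it may hold less often.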